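`COC[C:4]1=[CH:8][C:3](=O)[C@H:1]1[Si](C)(C)C>>COC/[C:4]([CH:8]=[C:3]=O)=[CH:1]/[Si](C)(C)C`

`C[Si](C)(C)[C@H:1]1[C:3](=O)[CH:8]=[C:4]1c1ccoc1>>C[Si](C)(C)/[CH:1]=[C:4](/c1ccoc1)[CH:8]=[C:3]=O`

Read from left to right, both reactions drawn here are of one class: each is an electrocyclic ring opening of a cyclobutenone to a vinylketene.

Same in both: the core. Each starting molecule is a four-membered carbon ring with a ketone, one ring double bond and a trimethylsilyl group on the only saturated ring carbon. Going round the ring for my own reference: C1 bears the trimethylsilyl group and one hydrogen, C3 is the carbonyl carbon, C8 is the alkene carbon with a hydrogen, and C4 is the other alkene carbon. C1 is bonded to C3 and C4, and C8 is bonded to C3 and C4. C3-C1 breaks and the ring opens; no new bond forms between separate atoms. C3-C8 rises to a double bond, and C3 keeps its oxygen. C4-C1 rises to a double bond. C8-C4 drops to a single bond. The one change is the group on C4: a methoxymethyl group in the methoxymethyl member, a furan ring attached through one of its carbons in the 3-furyl member. C4 is no end of the breaking bond. It sits next to C1, which is, and both of its ring bonds change order. Each product is an open chain: C4 bears the varied group, a silyl-substituted alkene carbon C1 and the ketene arm through C8.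

At 1.0 kcal/mol or less a gap counts as too close to call; electronic energy and the gas phase hold for every barrier here; both members' barriers are counted from the reactant at its lowest located minimum; both levels are asked on one set of geometries, optimised at B3LYP-D3(BJ)/def2-SVP.

At B3LYP-D3(BJ)/def2-SVP the barrier is 21.7 kcal/mol for the methoxymethyl member and 22.3 kcal/mol for the 3-furyl member; at 0.6 kcal/mol apart the two are too close to call.

At ωB97M-V/def2-TZVP one finds a barrier of 23.2 kcal/mol for the methoxymethyl member and of 24.4 kcal/mol for the 3-furyl member, a gap of 1.2 kcal/mol with the methoxymethyl member as the lower.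

Going from B3LYP-D3(BJ)/def2-SVP to ωB97M-V/def2-TZVP, the barrier of the methoxymethyl member moves by +1.5 kcal/mol, that of the 3-furyl member by +2.1 kcal/mol; the gap, the 3-furyl member's barrier less the methoxymethyl member's, goes from +0.6 kcal/mol to +1.2 kcal/mol: a move of 0.6 kcal/mol.

For the 350 pairs counted in this class, which 307 reactions make up, barriers move by 3.1 kcal/mol in the median, gaps by 0.5 kcal/mol, each taken without its sign; in eight of ten pairs the gap moves by 0.9 kcal/mol at most; where the gap is called at B3LYP-D3(BJ)/def2-SVP, in 237 pairs, the order holds at ωB97M-V/def2-TZVP in 192, turns in none and is too close to call in 45; this pair is among those counted.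

As for a further pair of this class, take the gap at B3LYP-D3(BJ)/def2-SVP as the estimate of the gap at ωB97M-V/def2-TZVP, usually to within 0.9 kcal/mol; against a gap's 0.5 kcal/mol, a barrier's own median move is 3.1 kcal/mol: twice as much or more; how true either level is lies outside these numbers.

With 0.6 kcal/mol, the move of this pair's gap lies within the 0.9 kcal/mol that eight of ten keep; at B3LYP-D3(BJ)/def2-SVP the two are too close to call; at ωB97M-V/def2-TZVP the methoxymethyl member has the lower barrier.

How often such an estimate holds was counted on some computed cases of the class; for further cases it may hold less often.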